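`C1CC1[N+:7](=[CH2:1])[O-:6].Fc1ccc([C:2]#[CH:8])cc1`

Note to self on this saddle point: the ring to watch holds five reacting atoms, C1, N7, O6, C8 and C2, in the step `C1CC1[N+:7](=[CH2:1])[O-:6].Fc1ccc([C:2]#[CH:8])cc1>>Fc1ccc([C:2]2=[CH:8][O:6][N:7](C3CC3)[CH2:1]2)cc1`.

The step drawn here, read from left to right, is a 1,3-dipolar cycloaddition of a nitrone to an alkyne.

Read the left side atom by atom. In `[CH2:1]=[N+:7]([O-:6])C1CC1`, nitrogen N7 carries the cyclopropyl ring, the oxygen O6 and a double bond to the methylene carbon C1; N7 has the formal plus charge and O6 the formal minus. In `[CH:8]#[C:2]c1ccc(F)cc1`, C2 bears the fluorinated benzene ring, C8 bears a hydrogen, and C2-C8 is the triple bond. Two bonds form: C1-C2 and O6-C8. C1-N7 drops to a single bond, C2-C8 drops to a double bond, and the right side is drawn with no formal charges. The product `Fc1ccc([C:2]2=[CH:8][O:6][N:7](C3CC3)[CH2:1]2)cc1` is a five-membered ring, with the cyclopropyl ring on N7 and the benzene ring on C2.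

The saddle point and the minima on both sides were optimised at B3LYP-D3(BJ)/def2-SVP, and every other level here is a single point on those structures. How far does the barrier differ from one level to the next? Which way does each shift go, and how large is it? And what does the reaction energy come to at each level? Ground rule for these notes: unless something else is named, an energy here is an electronic energy at B3LYP-D3(BJ)/def2-SVP in the gas phase and a barrier is counted from the separated molecules.

Shifts before absolute values. First the two levels whose names begin like the geometry's own. From B3LYP-D3(BJ)/def2-SVP to B3LYP/6-31G(d)//B3LYP-D3(BJ)/def2-SVP the barrier, counted from the separated molecules, rises by 6.3 kcal/mol; both barriers are in electronic energy in the gas phase. From B3LYP-D3(BJ)/def2-SVP to B3LYP-D3(BJ)/6-31G(d)//B3LYP-D3(BJ)/def2-SVP the barrier, counted from the separated molecules, moves by 0.8 kcal/mol: the two values count as about the same; both barriers are in electronic energy in the gas phase.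

Then the three levels with other names, each a fresh single point on the same structures. From B3LYP-D3(BJ)/def2-SVP to PBE0-D3(BJ)/def2-TZVP//B3LYP-D3(BJ)/def2-SVP the barrier, counted from the separated molecules, rises by 2.0 kcal/mol; both barriers are in electronic energy in the gas phase. From B3LYP-D3(BJ)/def2-SVP to ωB97M-V/def2-TZVP//B3LYP-D3(BJ)/def2-SVP the barrier, counted from the separated molecules, rises by 4.5 kcal/mol; both barriers are in electronic energy in the gas phase. From B3LYP-D3(BJ)/def2-SVP to ωB97X-D/def2-SVP//B3LYP-D3(BJ)/def2-SVP the barrier, counted from the separated molecules, rises by 2.1 kcal/mol; both barriers are in electronic energy in the gas phase.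

Now the barriers themselves, in the same order, starting from the geometry's own level. There the step has a barrier of 10.6 kcal/mol in electronic energy above the separated molecules at B3LYP-D3(BJ)/def2-SVP in the gas phase. The first single point gives a barrier of 16.9 kcal/mol in electronic energy above the separated molecules at B3LYP/6-31G(d)//B3LYP-D3(BJ)/def2-SVP in the gas phase. The second gives a barrier of 9.8 kcal/mol in electronic energy above the separated molecules at B3LYP-D3(BJ)/6-31G(d)//B3LYP-D3(BJ)/def2-SVP in the gas phase. Among the levels with other names, the run opens with a barrier of 12.6 kcal/mol in electronic energy above the separated molecules at PBE0-D3(BJ)/def2-TZVP//B3LYP-D3(BJ)/def2-SVP in the gas phase. The step then shows a barrier of 15.1 kcal/mol in electronic energy above the separated molecules at ωB97M-V/def2-TZVP//B3LYP-D3(BJ)/def2-SVP in the gas phase. The final single point gives a barrier of 12.7 kcal/mol in electronic energy above the separated molecules at ωB97X-D/def2-SVP//B3LYP-D3(BJ)/def2-SVP in the gas phase.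

Now the two ends of the path: the separated reactants on the left, the five-membered ring on the right. The geometry's own level gives a -50.1 kcal/mol reaction energy in electronic energy between the separate, relaxed molecules of the two sides at B3LYP-D3(BJ)/def2-SVP in the gas phase. The same order continues with a -45.8 kcal/mol reaction energy in electronic energy between the separate, relaxed molecules of the two sides at B3LYP/6-31G(d)//B3LYP-D3(BJ)/def2-SVP in the gas phase. Next comes a -52.0 kcal/mol reaction energy in electronic energy between the separate, relaxed molecules of the two sides at B3LYP-D3(BJ)/6-31G(d)//B3LYP-D3(BJ)/def2-SVP in the gas phase. The levels with other names give a -52.5 kcal/mol reaction energy in electronic energy between the separate, relaxed molecules of the two sides at PBE0-D3(BJ)/def2-TZVP//B3LYP-D3(BJ)/def2-SVP in the gas phase, then a -50.3 kcal/mol reaction energy in electronic energy between the separate, relaxed molecules of the two sides at ωB97M-V/def2-TZVP//B3LYP-D3(BJ)/def2-SVP in the gas phase. The final entry is a -55.4 kcal/mol reaction energy in electronic energy between the separate, relaxed molecules of the two sides at ωB97X-D/def2-SVP//B3LYP-D3(BJ)/def2-SVP in the gas phase.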